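Two molecules enter this step, and the groups on or next to their reacting atoms can be read directly from the drawing: `[CH3:4][OH:9].C/[CH:8]=[N:6]/c1ccc(OC(F)(F)F)cc1>>[CH2:4]=[O:9].C[CH2:8][NH:6]c1ccc(OC(F)(F)F)cc1`. As drawn, from left to right, this step is an uncatalysed transfer of two hydrogens from an alcohol to an imine. The alcohol is methanol, `[CH3:4][OH:9]`. Its carbon, C4, carries three hydrogens, H4 among them, and its oxygen, O9, carries H9; neither atom bears any other group. The imine is `C/[CH:8]=[N:6]/c1ccc(OC(F)(F)F)cc1`, with a carbon-nitrogen double bond between C8 and N6. C8 bears a methyl group and one hydrogen. N6 bears an aryl group and no hydrogen. That aryl group is a ring of six carbons, and a trifluoromethoxy group stands on the ring carbon opposite the one attached to N6. The oxygen of this group links the ring to a carbon with three fluorines.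

Both hydrogens that change places start on methanol, one on carbon and one on oxygen. H4-C4 breaks and H4-C8 forms, taking H4 from one carbon to another. O9-H9 breaks and H9-N6 forms, taking H9 from oxygen to nitrogen. The two atoms that give up hydrogen, C4 and O9, are bonded to each other, and the two that take it up, C8 and N6, are also neighbours. C4-O9 rises to a double bond, and C8-N6 drops to a single bond. The methyl group, the aryl ring and the trifluoromethoxy group take part in none of these bond changes. The products are formaldehyde, `C=O`, and the secondary amine `C[CH2:8][NH:6]c1ccc(OC(F)(F)F)cc1`, in which an ethyl group and the aryl group stand on N6, beside its new hydrogen.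

Both barriers are electronic energies in the gas phase, counted from the separated molecules, on geometries from B3LYP-D3(BJ)/def2-SVP. 0.0 kcal/mol: by so much this step's barrier moves from M06-2X/def2-TZVP, 29.8 kcal/mol, to ωB97M-V/def2-TZVP, 29.8 kcal/mol. Among the 50 steps of its class computed alike the median move is -0.2 kcal/mol; between -0.7 kcal/mol and +0.2 kcal/mol lie eight of ten: this step lies inside that span. The class's median move, -0.2 kcal/mol, is small: what counts on a next step of this class computed alike is the allowance: the barrier at M06-2X/def2-TZVP with the median added came within 0.5 kcal/mol of the barrier at ωB97M-V/def2-TZVP in eight of ten or more of these steps. For this step too the sum came within the allowance: 29.6 kcal/mol, 0.2 kcal/mol from its barrier at ωB97M-V/def2-TZVP; with nothing added the two barriers lie 0.0 kcal/mol apart; this step is one of the 50 steps counted.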